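Here is the step as drawn: `[CH2:9]=[N+:6]=[N-:4].Fc1ccccc1C[C:2]#[CH:5]>>Fc1ccccc1C[C:2]1=[CH:5][N:4]=[N:6][CH2:9]1`. The first thought on seeing it would be that the three-atom chain of the diazo compound should add across the triple bond and close a ring. Two new bonds would then form at one transition state. As drawn, from left to right, this step is a 1,3-dipolar cycloaddition of a diazo compound to an alkyne. Partner A is `[CH2:9]=[N+:6]=[N-:4]`, which bears N4, N6 and C9, and partner B is `[CH:5]#[C:2]Cc1ccccc1F`, which bears C2 and C5.

The drawing already tells a synthetic chemist a good deal. Read the chain of partner A from one end: the methylene carbon C9, the middle nitrogen N6, the end nitrogen N4. N6 carries a formal plus charge and N4 a formal minus charge. Partner B has its triple bond between C2 and C5. C5 is the terminal carbon and carries a hydrogen. C2 is the inner carbon and carries the methylene link to the benzene ring. The fluorine sits on that benzene ring, on the carbon next to the link. The product is a five-membered ring of C2, C5, N4, N6 and C9. C9-C2 and N4-C5 are the new bonds. C9-N6 drops to a single bond in the drawing. In the ring, C2-C5 is drawn as a double bond, and N4 and N6 are joined by a double bond.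

The forecaster reasoned that C9 would be the nucleophilic end of the chain. It reasoned that C9-C2 would therefore be the shorter of the two forming bonds at the transition state. N4-C5 would be the longer one. The forecaster guessed lengths for both on that reasoning. The forecaster judged that the benzyl group on C2 would sit slightly against the pairing as drawn. It expected that group to disturb the alkyne only mildly. The forecaster argued that a plain alkyne and a simple diazo compound would set the height of the barrier, and it expected the count from the complex of the two partners to add a little. The forecaster guessed its figure for the barrier from those points. The forecaster concluded that the transition state would be early, with both forming bonds still long and the alkyne only slightly bent.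

Now the calculation, with a quick look at what each partner offers. Partner A has the HOMO of partner A at -6.1 eV at B3LYP-D3(BJ)/def2-SVP and the LUMO of partner A at -1.4 eV at B3LYP-D3(BJ)/def2-SVP. Partner B has the HOMO of partner B at -6.9 eV at B3LYP-D3(BJ)/def2-SVP and the LUMO of partner B at -0.7 eV at B3LYP-D3(BJ)/def2-SVP. The gap from the HOMO of partner A to the LUMO of partner B at B3LYP-D3(BJ)/def2-SVP, 5.5 eV, and the gap from the HOMO of partner B to the LUMO of partner A at B3LYP-D3(BJ)/def2-SVP, 5.5 eV, are about the same.

Next comes the saddle point itself, beginning with the carbon-carbon bond of the new ring. The optimised structure has C9-C2 at 2.25 Å at the transition state. The forecast of 2.25 Å for C9-C2 turned out exactly right, which counts as a hit. Then the other new bond, on the nitrogen side. Here the structure shows N4-C5 at 2.33 Å. The forecast of 2.40 Å for N4-C5 turned out 0.07 Å too long, which counts as a hit. For scale, the ring carries C9-C2 at 1.49 Å at the product end of the path and N4-C5 at 1.42 Å.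

A distance is one thing; how much bonding sits in it is another. By bond order is meant the Wiberg bond order in the IAO basis, by charge the IAO charge, at B3LYP-D3(BJ)/def2-SVP. The bond order of C9-C2 at the transition state, 0.31, and that of N4-C5, 0.26, are about the same. In the old framework of the two partners, the saddle point has C9-N6 with a bond order of 1.32 at the transition state, C2-C5 with a bond order of 2.57 and N6-N4 with a bond order of 2.30. How far have the new bonds come on their way from start to finish? C9-C2 has made 30% of its change in bond order, and N4-C5 has made 23% of its change in bond order. The two forming bonds have made 27% of their change in bond order on average. The blind forecast that the transition state would be early holds: this is an early transition state.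

What about charge passing between the partners? Partner A has given up 0.10 e of charge at the transition state, and partner B has taken up 0.10 e of charge at the transition state.

That leaves the number a synthetic chemist asks for, the height of the climb. Unless something else is named, an energy here is an electronic energy at ωB97M-V/def2-TZVP on geometries from B3LYP-D3(BJ)/def2-SVP in the gas phase and a barrier is counted from the complex of the two partners. Start with the whole path, for which the calculation has a reaction energy of -54.2 kcal/mol in electronic energy between the minima at the two ends of the path at ωB97M-V/def2-TZVP//B3LYP-D3(BJ)/def2-SVP in the gas phase. The medium is the next check. At B3LYP-D3(BJ)/def2-SVP, in electronic energy, the SMD (solvation model based on density) continuum model of toluene in place of the gas phase moves the barrier, counted from the complex of the two partners, by 0.1 kcal/mol: the two values count as about the same. At B3LYP-D3(BJ)/def2-SVP, in electronic energy, the SMD (solvation model based on density) continuum model of acetonitrile in place of the gas phase moves the barrier, counted from the complex of the two partners, by 0.4 kcal/mol: the two values count as about the same. Now the climb itself, method by method. The barrier in electronic energy above the complex of the two partners in the gas phase, always with the saddle point and the minima on both sides as optimised at B3LYP-D3(BJ)/def2-SVP, comes to 17.6 kcal/mol at B3LYP-D3(BJ)/def2-SVP, 16.0 kcal/mol at B3LYP-D3(BJ)/6-31G(d), 20.0 kcal/mol at M06-2X/6-311+G(d,p), 21.2 kcal/mol at M06-2X/def2-TZVP and 19.8 kcal/mol at ωB97M-V/def2-TZVP. The blind forecast of 16.0 kcal/mol for the barrier in electronic energy above the complex of the two partners at ωB97M-V/def2-TZVP//B3LYP-D3(BJ)/def2-SVP in the gas phase turned out 3.8 kcal/mol too low.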